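All four paths start from the same two molecules: the diene `F[C:3]([CH:7]=[CH2:5])=[CH2:4]` and the aldehyde `Clc1ccccc1[CH:6]=[O:1]`. In the diene, C3 carries the fluorine, C4 and C5 are the two methylene ends, and C7 links C3 to C5. In the aldehyde, C6 and O1 make up the carbonyl group, and C6 carries the benzene ring, with the chlorine on the neighbouring ring carbon. Each path joins the two diene ends to C6 and O1, so two bonds form and a ring of six atoms closes. In each drawn product C3-C7 rises to a double bond, while C4-C3, C7-C5 and C6-O1 each drop to a single bond.

The paths part over which end meets which atom. The meta pairing is drawn as `F[C:3]([CH:7]=[CH2:5])=[CH2:4].Clc1ccccc1[CH:6]=[O:1]>>F[C:3]1=[CH:7][CH2:5][O:1][C@H:6](c2ccccc2Cl)[CH2:4]1`: C4-C6 forms and C5-O1 forms. The para pairing is drawn as `F[C:3]([CH:7]=[CH2:5])=[CH2:4].Clc1ccccc1[CH:6]=[O:1]>>F[C:3]1=[CH:7][CH2:5][C@@H:6](c2ccccc2Cl)[O:1][CH2:4]1`: C5-C6 forms and C4-O1 forms. Each pairing goes by two names, exo and endo, and its two drawn products are mirror images; the hand drawn at C6 is arbitrary, as each path gives both enantiomers.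

Three questions are open. How far has each new bond come at each transition state? What charge do the two diene ends carry there? How high is each barrier? In what comes, bond orders are Wiberg bond orders in the IAO basis and charges are IAO charges, at B3LYP-D3(BJ)/def2-SVP.

The exo meta path leads to `F[C:3]1=[CH:7][CH2:5][O:1][C@H:6](c2ccccc2Cl)[CH2:4]1`. C4-C6 has covered 46% of the way to its product bond order at the transition state of the exo meta path, and C5-O1 has covered 41% of the way to its product bond order. The carbon bound for C6 carries -0.34 e on C4, and the carbon bound for O1 carries -0.11 e on C5.

The exo para path ends in `F[C:3]1=[CH:7][CH2:5][C@@H:6](c2ccccc2Cl)[O:1][CH2:4]1`. C5-C6 has covered 45% of the way to its product bond order at the transition state of the exo para path, and C4-O1 has covered 44% of the way to its product bond order. Read as a pair, C5-C6 and C4-O1 are about equally far along at the transition state of the exo para path. Here the carbon bound for C6 shows -0.28 e on C5 at the transition state of the exo para path, and the carbon bound for O1 shows -0.16 e on C4.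

The endo para path gives `F[C:3]1=[CH:7][CH2:5][C@H:6](c2ccccc2Cl)[O:1][CH2:4]1`. C5-C6 has covered 47% of the way to its product bond order at the transition state of the endo para path, and C4-O1 has covered 43% of the way to its product bond order. Its two diene ends carry -0.28 e on C5 and -0.16 e on C4.

The endo meta path gives `F[C:3]1=[CH:7][CH2:5][O:1][C@@H:6](c2ccccc2Cl)[CH2:4]1`. C4-C6 has covered 47% of the way to its product bond order at the transition state of the endo meta path, and C5-O1 has covered 41% of the way to its product bond order. Its two diene ends carry -0.33 e on C4 and -0.12 e on C5.

As for the position along each path, the transition state is central in all four paths.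

Now the energies. Unless something else is named, barriers are counted from the separated molecules and given in electronic energy, in the gas phase, at ωB97M-V/def2-TZVP//B3LYP-D3(BJ)/def2-SVP. In the calculation, in rising order of the barrier in electronic energy above the separated molecules at ωB97M-V/def2-TZVP//B3LYP-D3(BJ)/def2-SVP in the gas phase: the endo meta path, 21.6 kcal/mol; the exo meta path, 24.2 kcal/mol; the endo para path, 26.9 kcal/mol; the exo para path, 28.8 kcal/mol.

Within the meta pairing, the barrier in electronic energy above the separated molecules at ωB97M-V/def2-TZVP//B3LYP-D3(BJ)/def2-SVP in the gas phase of the exo meta path lies 2.6 kcal/mol above that of the endo meta path. On that pair the calculation is plain: the endo meta path is favoured over the exo meta path, of the paths computed. Across the two endo paths, the barrier in electronic energy above the separated molecules at ωB97M-V/def2-TZVP//B3LYP-D3(BJ)/def2-SVP in the gas phase of the endo para path lies 5.3 kcal/mol above that of the endo meta path. Over all four paths the calculation finds a range of 7.2 kcal/mol between the lowest and the highest value of the barrier in electronic energy above the separated molecules at ωB97M-V/def2-TZVP//B3LYP-D3(BJ)/def2-SVP in the gas phase in the series.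

The level of the geometries has its own values. For the meta pairing the calculation has a barrier on the endo meta path of 16.6 kcal/mol in electronic energy above the separated molecules at B3LYP-D3(BJ)/def2-SVP in the gas phase, beside a barrier on the exo meta path of 19.0 kcal/mol in electronic energy above the separated molecules at B3LYP-D3(BJ)/def2-SVP in the gas phase. For the para pairing it has a barrier on the endo para path of 21.3 kcal/mol in electronic energy above the separated molecules at B3LYP-D3(BJ)/def2-SVP in the gas phase, beside a barrier on the exo para path of 23.0 kcal/mol in electronic energy above the separated molecules at B3LYP-D3(BJ)/def2-SVP in the gas phase.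

Turning to the products, the calculation has, in rising order of the reaction energy in electronic energy between the separate, relaxed molecules of the two sides at ωB97M-V/def2-TZVP//B3LYP-D3(BJ)/def2-SVP in the gas phase: the endo meta path, -26.5 kcal/mol, and the exo meta path, -26.4 kcal/mol, about the same; the endo para path, -25.1 kcal/mol, and the exo para path, -25.1 kcal/mol, about the same. The small gap between the two meta values can only come from the conformers computed.

Does the reaction energy go along with the barrier here?

Among the four paths, in every pair that differs in both, the lower barrier in electronic energy above the separated molecules at ωB97M-V/def2-TZVP//B3LYP-D3(BJ)/def2-SVP in the gas phase goes with the lower reaction energy between the separate, relaxed molecules of the two sides; in two further pairs the barrier differs though the reaction energy does not.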